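Let us start with what stands on the board, the step as drawn: `[CH:3]#[N+:7][S-:1].CC[C:6](C1CC1)=[O:9]>>CC[C@:6]1(C2CC2)[S:1][N:7]=[CH:3][O:9]1`. Take the first partner from one end to the other. C3 carries a single hydrogen and is drawn with a triple bond to N7. N7 bears a formal positive charge and is bonded to S1, which bears a formal negative charge and has no other neighbour. Now the second partner. C6 is a ketone carbon with an ethyl group and a cyclopropyl group on it. Its double bond goes to O9, which has no other neighbour.

Now we read across the arrow. Two bonds form, C3-O9 and S1-C6. O9-C6 drops to a single bond, and C3-N7 is drawn as a double bond on the right-hand side. The formal charges on N7 and S1 are gone there. The molecule on the right-hand side has a five-membered ring beside its cyclopropyl group. Going round that ring we meet C6, S1, N7, C3 and O9, and C6 now carries four different groups: ethyl, cyclopropyl, S1 and O9. The step drawn here, read from left to right, is a 1,3-dipolar cycloaddition of a nitrile sulfide to a carbonyl group.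

For the energies, unless something else is named, an energy here is an electronic energy at B3LYP-D3(BJ)/def2-SVP in the gas phase, and a barrier is counted from the complex of the two partners. For the bonds, the charges are IAO charges and the bond orders are of Wiberg's kind, in the IAO basis.

We look at C3 with O9, and at S1 with C6: 3% into the stretch of the path in which the bonds change, the electronic energy at B3LYP-D3(BJ)/def2-SVP in the gas phase stands at 5.5 kcal/mol above the complex of the two partners; C3-O9 is 2.41 Å long (bond order 0.05), S1-C6 is 2.98 Å long (0.07). The same four atoms, C3, O9, S1 and C6, stay in view from here on.

Where does the transition state lie? The transition state lies at 38% of the stretch of the path in which the bonds change. How far have the two forming bonds come at that point? The two forming bonds have made 32% of their change in bond order at the transition state, on average: by that measure (under 40% early, over 60% late) it is early; where it lies on the way, in per cent of the stretch, is another measure. How high does that point stand? For the climb the calculation finds a barrier in electronic energy above the complex of the two partners at B3LYP-D3(BJ)/def2-SVP in the gas phase that comes to 13.2 kcal/mol. Right beside it stands a barrier in electronic energy above the complex of the two partners at ωB97M-V/def2-TZVP//B3LYP-D3(BJ)/def2-SVP in the gas phase that comes to 15.2 kcal/mol. The path has a single stage.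

We return to C3-O9 and S1-C6 on the other side of the transition state: 96% into the stretch of the path in which the bonds change, the electronic energy at B3LYP-D3(BJ)/def2-SVP in the gas phase stands at 16.2 kcal/mol below the complex of the two partners; C3-O9 is 1.37 Å long (bond order 1.03), S1-C6 is 2.12 Å long (0.82).

The point at 96% of that stretch is not the path's end: its energy stands 7.0 kcal/mol above the minimum at the product end of the path. The calculation gives a reaction energy of -23.2 kcal/mol in electronic energy between the minima at the two ends of the path at B3LYP-D3(BJ)/def2-SVP in the gas phase. B3LYP-D3(BJ)/def2-SVP puts this step's reaction energy too high: on the same geometries ωB97M-V/def2-TZVP gives -30.7 kcal/mol.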